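Reacting atoms as drawn, notes for later me: `C[C:5](=O)[O:8]/[C:2](C)=[N:7]/C1CCCC1>>C[C:5](=O)[N:7](C1CCCC1)[C:2](C)=[O:8]`. As drawn, from left to right, this step is a Mumm rearrangement.

C5 is an acyl carbon: it carries a methyl group and a carbonyl oxygen, and its third partner on the left is O8. O8 has two single bonds, one to C5 and one to C2. C2 carries a methyl group of its own and is double-bonded to N7, and N7 bears the cyclopentyl ring. The reactant is an isoimide with one carbonyl group, at C5, and one carbon-nitrogen double bond, C2-N7.

The product is an imide with two carbonyl groups, at C5 and at C2, and no carbon-nitrogen double bond. N7 bears three carbon partners: C5, C2 and the ring carbon of the cyclopentyl group. It has no hydrogen. Each of C5 and C2 carries a methyl group, which makes two acetyl groups on N7.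

On the product side N7-C5 is a new bond, and O8-C5 is gone: C5 passes from O8 to N7. C2-O8 rises to a double bond, with O8 now the carbonyl oxygen at C2. C2-N7 drops to a single bond.

Each reaction energy is taken between the reactant and the product, each at its lowest located minimum; the energies are electronic, in the gas phase; only the level of the energy changes: the geometries are those of B3LYP-D3(BJ)/def2-SVP. This step's reaction energy is -16.4 kcal/mol at B3LYP-D3(BJ)/def2-SVP and -13.4 kcal/mol at ωB97M-V/def2-TZVP; the shift is +3.0 kcal/mol. In this class, with 147 steps counted, the median shift is +2.3 kcal/mol, with eight of ten between +1.5 kcal/mol and +3.1 kcal/mol; this step, one of those counted, lies inside that span. For a further step of this class, the estimate of the reaction energy at ωB97M-V/def2-TZVP is the value at B3LYP-D3(BJ)/def2-SVP plus 2.3 kcal/mol; the margin is 0.8 kcal/mol, as far as that span reaches from the median; such a margin covers the move from one level to the other and says nothing of the error left at the second. On this step: -16.4 kcal/mol plus 2.3 kcal/mol gives -14.1 kcal/mol; at ωB97M-V/def2-TZVP the calculation gives -13.4 kcal/mol; the difference, 0.7 kcal/mol, is inside the margin.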